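The bonds that have to be made and broken, named by their atom labels, can be read from the reaction as drawn: `N#C[C:7]1=[C:9](C#N)[C@H:8]2[CH2:1][CH2:5][C@@H:6]1[CH:4]=[C:3]2c1ccc(Br)cc1>>N#C[c:7]1[c:9](C#N)[cH:8][c:3](-c2ccc(Br)cc2)[cH:4][cH:6]1.[CH2:1]=[CH2:5]`.

The step drawn here, read from left to right, is a retro-Diels-Alder loss of an alkene from a bicyclooctadiene to an arene.

The reactant `N#C[C:9]1=[C:7](C#N)[C@H:6]2[CH:4]=[C:3](c3ccc(Br)cc3)[C@@H:8]1[CH2:1][CH2:5]2` has two bridgehead carbons, C8 and C6, each bearing one hydrogen, and three two-carbon bridges run between them. One bridge is the saturated pair C1 and C5, two methylene carbons, with C1 joined to C8 and C5 joined to C6. A second bridge is the double bond C9-C7: C9 is joined to C8, C7 is joined to C6, and each of the two carries a cyano group. The remaining bridge is the double bond C4-C3. Here C3 is joined to C8 and bears a para-bromophenyl group, while C4 is joined to C6 and bears one hydrogen.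

Two bonds break, C8-C1 and C6-C5, and both tie the saturated bridge to the bridgeheads. Between C1 and C5, the bond C5-C1 rises to a double bond, and this pair of carbons departs as ethene, `C=C`. The remaining skeleton already contains a six-membered carbocycle, and no atom of it is lost. Drawn single in the reactant, C8-C9, C8-C3, C7-C6 and C6-C4 gain double-bond character, while C9-C7 and C4-C3, drawn double, become ring bonds of the arene. The product `N#C[c:7]1[cH:6][cH:4][c:3](-c2ccc(Br)cc2)[cH:8][c:9]1C#N` is a benzene ring with cyano groups on the neighbouring atoms C7 and C9, the para-bromophenyl group on C3, and one hydrogen each on C8, C4 and C6.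

Counted from the reactant at its lowest located minimum: electronic energies, gas phase, geometries from B3LYP-D3(BJ)/def2-SVP throughout.

At M06-2X/def2-TZVP this step's barrier is 33.6 kcal/mol, at ωB97M-V/def2-TZVP 36.7 kcal/mol: a move by +3.1 kcal/mol.

Among the 112 steps of its class computed alike the median move is +3.2 kcal/mol; between +2.9 kcal/mol and +3.5 kcal/mol lie eight of ten: this step lies inside that span.

In eight of ten or more of these steps the class's median, added to the barrier at M06-2X/def2-TZVP, gave the barrier at ωB97M-V/def2-TZVP to within 0.3 kcal/mol: on a next step of the class computed alike allow for that much.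

This step's own sum, 36.8 kcal/mol, misses its barrier at ωB97M-V/def2-TZVP by 0.1 kcal/mol: within the allowance; with nothing added the two barriers lie 3.1 kcal/mol apart; this step is itself among the 112 steps counted.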